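`CC[C:6](CC)([CH2:3]C(=O)C(F)(F)F)[Se@:2](C)=[O:8]>>CC[C:6](CC)=[CH:3]C(=O)C(F)(F)F.C[Se:2][OH:8]`

`CC[C:6](CC)([CH2:3]C(C)=O)[Se@@:2](C)=[O:8]>>CC[C:6](CC)=[CH:3]C(C)=O.C[Se:2][OH:8]`

The two reactions shown share their class: either one, taken from left to right as drawn, is a selenoxide syn elimination.

The single change between the two structures lies on C3: the trifluoroacetyl member carries a trifluoroacetyl group there, and the acetyl member carries an acetyl group. The carbonyl carbon of this group is bonded directly to C3, and the carbon beyond it bears three fluorine atoms in the trifluoroacetyl member and three hydrogen atoms in the acetyl member.

On the left-hand side of each reaction stands one molecule. In it, C6 bears two ethyl groups, C3 and Se2, while Se2 bears a methyl group and O8, and C3 bears H3, a second hydrogen and the changed group. On the right-hand side stand two molecules: a ketone in which C3 is doubly bonded to C6, and a small molecule made up of Se2 with its methyl group and O8 with the former H3.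

In both members the H3-O8 bond is new on the right-hand side, H3-C3 and C6-Se2 are gone, C3-C6 rises to a double bond, and Se2-O8 drops to a single bond.

The changed group therefore sits on an atom whose bonds change, C3, on each side. On the left-hand side it is next to C6, and two atoms, C3 and C6, separate it from Se2. On the right-hand side it stands on the double bond, next to C6, in the ketone, while Se2, O8 and H3 belong to the other molecule.

Reaction energies are ranked with their signs, the more negative being the lower, and not ranked at 1.0 kcal/mol or less apart; the same structures, optimised at B3LYP-D3(BJ)/def2-SVP, are used for both kinds of energy, and the harmonic frequencies come from that level; either member's reaction energy is a difference between the separate, relaxed molecules of the two sides: right-hand side less left-hand side; what is compared throughout is the reaction energy at B3LYP-D3(BJ)/def2-SVP in the gas phase; the conditions behind a free energy are an ideal gas at 1 atm for each molecule, and 298.15 K; where one molecule becomes two, vibration is traded for the free motion of a further molecule, and the entropy so gained puts the reaction energy in free energy below the electronic one.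

In electronic energy the reaction energy of the trifluoroacetyl member is -3.5 kcal/mol and that of the acetyl member -2.1 kcal/mol: a difference of 1.4 kcal/mol, and the trifluoroacetyl member lies lower.

In free energy, -20.6 kcal/mol is computed as the reaction energy of the trifluoroacetyl member, -17.6 kcal/mol as that of the acetyl member; the two differ by 3.0 kcal/mol, with the trifluoroacetyl member the lower.

The difference, the acetyl member's reaction energy less the trifluoroacetyl member's, is itself a reaction energy: that of a formal exchange, the acetyl member's reaction run forwards and the trifluoroacetyl member's run backwards.

The step from electronic energy to free energy changes the reaction energy of the trifluoroacetyl member by -17.1 kcal/mol and that of the acetyl member by -15.5 kcal/mol; the difference between the two changes by 1.6 kcal/mol, from +1.4 kcal/mol to +3.0 kcal/mol.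

From 71 reactions of this class 67 pairs were formed and counted: 0.7 kcal/mol is the median size of a difference's change, 15.4 kcal/mol that of a reaction energy's shift; in eight pairs out of ten the change is 1.5 kcal/mol or less; for the 49 pairs that can be ranked in electronic energy, the ranking in free energy is the same in 42, reversed in 1 and too close to call in 6; this pair was itself counted for the class.

In the case of one more pair from this class, the difference in electronic energy is kept as the estimate in free energy, with 1.5 kcal/mol either way covering eight cases out of ten; the lower member stays the lower in 42 of 49 pairs that can be ranked; single reaction energies are shifted at least twice as much, 15.4 kcal/mol against 0.7 kcal/mol in the median; what is measured is the change of the kind of energy, not the error of the harmonic treatment.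

Carried over unchanged, this pair's difference would be off by 1.6 kcal/mol, outside the 1.5 kcal/mol allowed; in electronic energy as in free energy, the lower reaction energy belongs to the trifluoroacetyl member.

How often such an estimate holds was counted on some computed cases of the class; for further cases it may hold less often.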